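At the saddle point of `N#CC/[CH:3]=[S+:7]/[O-:8].CC[C:6]#[C:4]C(=O)OC>>CC[C:6]1=[C:4](C(=O)OC)[O:8][S:7][C@@H:3]1CC#N`, the reacting atoms form a ring of five atoms: C3, S7 and O8 from one partner, C4 and C6 from the other. The three-atom unit of `N#CC/[CH:3]=[S+:7]/[O-:8]` has its ring atoms in a row: C3 holds one hydrogen and the cyanomethyl group and is doubly bonded to S7, and S7, drawn with a formal positive charge, holds O8, drawn with a formal negative charge. The two-atom unit is the triple bond of `CC[C:6]#[C:4]C(=O)OC`, where C6 bears the ethyl group and C4 bears the methyl ester group. The two ends of that triple bond are different, so two orientations of the partners exist. Two bonds form in the orientation drawn here: C3-C6 joins the carbon with the cyanomethyl group to the carbon with the ethyl group, and O8-C4 joins the oxygen to the carbon with the ester group. The two ends of the three-atom unit are then tied to the two ends of the former triple bond, so a ring closes. The product `CC[C:6]1=[C:4](C(=O)OC)[O:8][S:7][C@@H:3]1CC#N` is a five-membered ring in which S7 and O8 are neighbours. C6-C4 is the only double bond of that ring. C3 now carries four single bonds, to hydrogen, the cyanomethyl group, S7 and C6, and it is a stereocentre as drawn. S7 and O8 bear no formal charge in this structure. Every atom of both partners remains in the product, and the cyano and ester groups stand outside the ring. How high does the saddle point of this step lie? Each number in a solvent rests on single points at the gas-phase geometries, in electronic energy at B3LYP-D3(BJ)/def2-SVP, and is set against the gas phase; the barrier is counted from the complex of the two partners; up to 0.5 kcal/mol counts as about the same. For this ring closure the calculation finds a barrier of 23.3 kcal/mol in the gas phase. Acetonitrile lowers the barrier by 3.5 kcal/mol in the conductor-like model and lowers it by 3.7 kcal/mol in SMD. Toluene lowers the barrier by 1.7 kcal/mol in the conductor-like model and lowers it by 1.6 kcal/mol in SMD. Acetonitrile leaves the barrier 1.8 kcal/mol below where toluene leaves it, both in the conductor-like model. Charges are IAO charges. The labelled atoms are C3, S7 and O8 of the first partner and C4 and C6 of the triple bond, and at them C3-C6 and O8-C4 form, C3-S7 drops to a single bond, and C6-C4 drops to a double bond. At the transition state the labelled atoms bear 0.48 e less charge, signs aside, than at the reactant end of the path. Take 100 steps computed alike whose labelled atoms bear over 0.10 e less charge, signs aside, at the transition state: acetonitrile in the conductor-like model lowers the barrier in 31 of them, leaves it about the same in 35 and raises it in 34; this step is among the 31 with the lower barrier; in SMD acetonitrile lowers this step's barrier.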